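What happens to this cycloaddition when the 2-furyl group on the alkyne is replaced by a tert-butyl group?

Begin with what the drawing shows: `C[c:6]1[cH:2][cH:7]c(=O)o[cH:1]1.c1coc([C:8]#[CH:4])c1>>C[C:6]1=[CH:2][C@@H:7]2C(=O)O[C@H:1]1[C:8](c1ccco1)=[CH:4]2`. The ring partner is `C[c:6]1[cH:2][cH:7]c(=O)o[cH:1]1`. In it, C1 is bonded to the ring oxygen and to C6, and C6 carries the methyl group. C7 stands next to the carbonyl carbon. The alkyne is `[CH:4]#[C:8]c1ccco1`, with a hydrogen on C4 and the 2-furyl group on C8. Two bonds form, C7-C4 and C1-C8. The second member has a tert-butyl group on C8, in the alkyne `C#CC(C)(C)C`; everything else is the same. So the change sits directly on an atom that gains a bond, and that atom pairs with C1, the neighbour of the methyl-bearing C6.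

From the structures alone, the forecaster reasoned that the flat furyl ring would conjugate with the triple bond and spread its pi system over the forming bonds. The tert-butyl group was thought to offer nothing electronically. Its three methyl groups should get in the way as C1-C8 forms. The forecaster concluded that the 2-furyl member would have the lower barrier, and it guessed a figure for the gap.

Energies are given in electronic energy at ωB97M-V/def2-TZVP//B3LYP-D3(BJ)/def2-SVP in the gas phase, unless something else is named, and a barrier is counted from the separated molecules. On the direction of the effect, the blind forecast that the 2-furyl member would have the lower barrier holds: the barrier in electronic energy above the separated molecules at ωB97M-V/def2-TZVP//B3LYP-D3(BJ)/def2-SVP in the gas phase for the tert-butyl member, 23.7 kcal/mol, is higher than that for the 2-furyl member, 21.0 kcal/mol. The blind forecast of 3.0 kcal/mol for the gap by which the 2-furyl member would lie below the other, both barriers taken in electronic energy above the separated molecules at ωB97M-V/def2-TZVP//B3LYP-D3(BJ)/def2-SVP in the gas phase, came out 0.3 kcal/mol too large, which counts as a hit. In the calculation, the barrier in electronic energy above the separated molecules at ωB97M-V/def2-TZVP//B3LYP-D3(BJ)/def2-SVP in the gas phase of the 2-furyl member lies 2.7 kcal/mol below that of the tert-butyl member.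

Now look at each transition state and take the new bonds in turn. The bond orders are of Wiberg's kind, in the IAO basis, at B3LYP-D3(BJ)/def2-SVP. The group stands on C8. The bond to ask about is C1-C8, and then C7-C4. In the optimised structures, C1-C8 at the transition state of the 2-furyl member, 2.26 Å, is longer than C7-C4, 2.22 Å, and C7-C4 and C1-C8 are about equally far along at the transition state of the 2-furyl member. Turning to the other member, C7-C4 at the transition state of the tert-butyl member, 2.23 Å, is shorter than C1-C8, 2.27 Å, and at the transition state of the tert-butyl member, C7-C4 and C1-C8 are about equally far along. Side by side, the two members are about the same in the C7-C4 distance, the C1-C8 distance, the mean share of their change in bond order that the two forming bonds have made and the synchronicity, all at the transition state. On the position along the path, the transition state is early in both members.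

Where the step ends is the next thing to read: the reaction energy in electronic energy between the separate, relaxed molecules of the two sides at ωB97M-V/def2-TZVP//B3LYP-D3(BJ)/def2-SVP in the gas phase for the tert-butyl member, -41.2 kcal/mol, is higher than that for the 2-furyl member, -43.9 kcal/mol. Finally, the barrier in electronic energy above the separated molecules at B3LYP-D3(BJ)/def2-SVP in the gas phase for the 2-furyl member, 16.4 kcal/mol, is lower than that for the tert-butyl member, 19.7 kcal/mol.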